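Start at the reactant end of the path, where you have two separate molecules and every bond still stands as drawn on the left of this scheme: `Fc1cccc([N:5]=[N+:4]=[N-:1])c1.c1coc([C:3]#[CH:9])c1>>Fc1cccc(-[n:5]2[n:4][n:1][cH:9][c:3]2-c2ccco2)c1`. Read the left side atom by atom. In the azide, N5 is the nitrogen bonded to the ring that carries the fluorine, N4 is the middle nitrogen with the formal positive charge, and N1 is the terminal nitrogen with the formal negative charge. In the alkyne, C3 is the carbon bonded to the furan ring, and C9 is the terminal carbon that bears the hydrogen; a triple bond joins the two. Now compare the two sides of the scheme, and you can name the changes yourself. Two bonds form: N5-C3 and N1-C9. The right side carries a new five-membered ring with three nitrogens and two carbons in it, and the fluorinated ring and the furan ring now hang on neighbouring atoms of that new ring.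

As drawn, from left to right, this step is a 1,3-dipolar cycloaddition of an azide to an alkyne.

You will want two conventions before any number comes. Energies are given in electronic energy at B3LYP-D3(BJ)/def2-SVP in the gas phase and a barrier is counted from the complex of the two partners, unless something else is named. Also, by bond order is meant the Wiberg bond order in the IAO basis, by charge the IAO charge.

Now put your finger on two pairs of atoms: N5 with C3, and N1 with C9. In the calculation, the point at 1% of the stretch of the path in which the bonds change has an electronic energy at B3LYP-D3(BJ)/def2-SVP in the gas phase of 13.9 kcal/mol above the complex of the two partners, with 2.55 Å for N5-C3 (bond order 0.06), 2.43 Å for N1-C9 (0.08).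

How high is the barrier you have to cross? The calculation finds a 20.6 kcal/mol barrier at B3LYP-D3(BJ)/def2-SVP in the gas phase, in electronic energy, above the complex of the two partners. Beside it stands a 25.4 kcal/mol barrier at ωB97M-V/def2-TZVP//B3LYP-D3(BJ)/def2-SVP in the gas phase, in electronic energy, above the complex of the two partners.

Where does the transition state lie? The transition state comes at 27% of the stretch of the path in which the bonds change. And how far have the two forming bonds come at that place? At the transition state the two forming bonds stand, on average, at 22% of their change in bond order; under 40% counts as early and over 60% as late, so it is early; the per cent of the stretch measures something else, the place on the way. The path runs in one stage.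

Do N1-C9 and N5-C3 change together, or one after the other? Along the path N1-C9 changes before N5-C3. Put as places on the stretch, N1-C9 is half changed at 42% of the stretch of the path in which the bonds change, and N5-C3 is half changed at 63% of that stretch.

Keep the same two pairs in view, N1 with C9 and N5 with C3. The computed path goes on: the point at 49% of the stretch of the path in which the bonds change has an electronic energy at B3LYP-D3(BJ)/def2-SVP in the gas phase of 10.6 kcal/mol above the complex of the two partners, with 2.17 Å for N5-C3 (bond order 0.43), 1.69 Å for N1-C9 (0.81). At 49% of that stretch the path is not yet at its end: the energy there lies 71.9 kcal/mol above the minimum at the product end of the path. The whole step has a reaction energy of -61.3 kcal/mol at B3LYP-D3(BJ)/def2-SVP in the gas phase, in electronic energy, between the minima at the two ends of the path.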